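`[CH2:2]=[S+:7][O-:9].FC(F)(F)c1ccc([C:4]#[CH:5])cc1>>FC(F)(F)c1ccc([C:4]2=[CH:5][CH2:2][S:7][O:9]2)cc1`

`[CH2:2]=[S+:7][O-:9].FC(F)(F)[C:4]#[CH:5]>>FC(F)(F)[C:4]1=[CH:5][CH2:2][S:7][O:9]1`

Read from left to right, both reactions drawn here are of one class: each is a 1,3-dipolar cycloaddition of a sulfine (a thiocarbonyl oxide) to an alkyne.

The single change between the two structures is the group on C4: the 4-(trifluoromethyl)phenyl member carries a benzene ring there, with a trifluoromethyl group para to the alkyne, and the trifluoromethyl member carries a trifluoromethyl group bonded straight to C4. Both reactions use the same sulfine, `[CH2:2]=[S+:7][O-:9]`, in which the methylene carbon C2 is double-bonded to S7. S7 carries a formal plus charge and is bonded to O9, which carries a formal minus charge. Each alkyne is terminal: C4 is triple-bonded to C5, and C5 carries one hydrogen.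

Reading the drawing the way I read any ring closure, three atoms come from the sulfine and two from the alkyne. Two bonds form: C2-C5, between the methylene end and the hydrogen-bearing alkyne carbon, and O9-C4, between the oxygen and the substituted alkyne carbon. No bond breaks as drawn. C2-S7 drops to a single bond, and C5-C4 drops to a double bond. C4 gains a bond, so the changed group stands directly on a reacting atom.

The products are `FC(F)(F)c1ccc([C:4]2=[CH:5][CH2:2][S:7][O:9]2)cc1` and `FC(F)(F)[C:4]1=[CH:5][CH2:2][S:7][O:9]1`. Each has a five-membered ring of C2, S7, O9, C4 and C5, with a double bond between C4 and C5 and no formal charges.

Gaps of 1.0 kcal/mol or less are left uncalled; the two barriers have one kind of zero: the separated molecules; each structure is optimised at B3LYP-D3(BJ)/def2-SVP, and the harmonic frequencies are computed on it at the same level; the level and the medium stay the same throughout: B3LYP-D3(BJ)/def2-SVP, in the gas phase; 298.15 K and 1 atm, ideal gas, are the conditions of the free energies; from two separated molecules a barrier in free energy also counts the free motion that is lost when the two move as one at the saddle point, which the electronic energy leaves out.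

The 4-(trifluoromethyl)phenyl member comes to a barrier of 9.7 kcal/mol in electronic energy, the trifluoromethyl member to one of 10.3 kcal/mol: 0.6 kcal/mol apart, and so too close to call.

The 4-(trifluoromethyl)phenyl member's barrier stands at 21.5 kcal/mol and the trifluoromethyl member's at 23.0 kcal/mol in free energy: the 4-(trifluoromethyl)phenyl member has the lower one, by 1.5 kcal/mol.

Going from electronic energy to free energy, the barrier of the 4-(trifluoromethyl)phenyl member moves by +11.8 kcal/mol, that of the trifluoromethyl member by +12.7 kcal/mol; with its sign, as the trifluoromethyl member's barrier less the 4-(trifluoromethyl)phenyl member's, the gap reads +0.6 kcal/mol and then +1.5 kcal/mol: a move of 0.9 kcal/mol.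

Over 562 counted pairs, made of 457 reactions of this class, by size, the median move is 13.5 kcal/mol for a barrier and 0.4 kcal/mol for a gap, and eight gaps of ten move by 0.7 kcal/mol or less; among the 276 pairs with a called gap in electronic energy the order is the same in free energy for 221, the other way round for none and too close to call for 55; this pair is one of those counted.

When a further pair of the class is taken up, what the gap is in electronic energy serves as the estimate in free energy, and 0.7 kcal/mol is what eight of ten keep within; against a gap's 0.4 kcal/mol, a barrier's own median move is 13.5 kcal/mol: twice as much or more; these numbers leave aside how near the harmonic treatment comes to the truth.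

The gap of this pair moves by 0.9 kcal/mol, which lies beyond the 0.7 kcal/mol of eight in ten; the order of the two is too close to call in electronic energy and called in free energy, with the 4-(trifluoromethyl)phenyl member the lower.

How often such an estimate holds was counted on some computed cases of the class; for further cases it may hold less often.

Oxidised sulfur needs a larger basis than def2-SVP. Outside that comparison, on the same geometries, the more reliable ωB97M-V/def2-TZVP gives electronic barriers of 20.5 kcal/mol for the 4-(trifluoromethyl)phenyl member and 19.9 kcal/mol for the trifluoromethyl member. In free energy, by the same corrections as above, they become 32.3 kcal/mol for the 4-(trifluoromethyl)phenyl member and 32.6 kcal/mol for the trifluoromethyl member, so there the two barriers are too close to rank.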